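`N[C:2]1=[C:9](O)C[CH:7]=[N:1]N1`

An amino group sits on C2 and a hydroxyl group on C9, the two ends of the ring carbon-carbon double bond, in the reaction `N[C:2]1=[C:9](O)C[CH:7]=[N:1]N1>>N[C:2]12N[N:1]1[CH:7]1C[C:9]12O`. The bonds that change in this step: a carbon-carbon bond forms, a carbon-nitrogen bond forms, a carbon-carbon double bond becomes a single bond and a carbon-nitrogen double bond becomes a single bond; the members of its class, steps that start from one molecule, drawn from a public data set and recomputed here, share this pattern. The class takes in which changing bonds share an atom and leaves out all else in a structure; in size the members go up to 9 non-hydrogen atoms. The reactant `N[C:2]1=[C:9](O)C[CH:7]=[N:1]N1` is a single six-membered ring of four carbons and two nitrogens. Around the ring run C2, C9, a methylene carbon, C7, N1 and a second nitrogen that carries one hydrogen and closes back to C2. C7 carries one hydrogen and is doubly bonded to N1. The methylene carbon separates C9 from C7, and the second nitrogen separates N1 from C2, so both new bonds span the ring. In the same step C9-C7 forms and C2-N1 forms, C2-C9 drops to a single bond and C7-N1 drops to a single bond. The product `N[C:2]12N[N:1]1[CH:7]1C[C:9]12O` holds three small rings: C2-N1 closes a three-membered ring with the second nitrogen, C9-C7 closes a three-membered ring with the methylene carbon, and a four-membered ring of C2, C9, C7 and N1 shares C2-N1 with the one and C9-C7 with the other. In it C2 bears the amino group and C9 the hydroxyl group, each on four single bonds, C7 bears one hydrogen, and N1 bears none. One level throughout, B3LYP-D3(BJ)/def2-SVP, gas phase, geometries and harmonic frequencies included; in this class one molecule passes through the saddle point; each barrier is taken from the minimum at the reactant end of the path. The energy that vibrations keep at absolute zero, the zero-point energy, differs between starting point and saddle point: that difference is added to the electronic barrier. This step's barrier is 86.0 kcal/mol in electronic energy and 84.2 kcal/mol with zero-point energy: a correction of -1.8 kcal/mol. Among 77 steps of this class the correction runs from -2.8 kcal/mol to -0.5 kcal/mol in four cases of five, with -1.9 kcal/mol as its median; the step told here lies inside that range. With only the electronic barrier of a further step in hand: take off 1.9 kcal/mol, keep 1.4 kcal/mol as margin; at least four of five counted steps lay inside. What the median correction gives here, 84.1 kcal/mol, misses the computed 84.2 kcal/mol by 0.1 kcal/mol: inside the margin. This step's electronic barrier is better taken from ωB97M-V/def2-TZVP, which on the same geometries gives 78.0 kcal/mol.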